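`C/[CH:5]=[CH:2]/[CH:1]=[CH:3]/Cl.N#C[C:7]#[CH:6]`

A chlorine atom sits on C3 and a methyl group on C5, the two ends of the diene `C/[CH:5]=[CH:2]/[CH:1]=[CH:3]/Cl`, and a cyano group sits on C7 of the alkyne `N#C[C:7]#[CH:6]`, whose other alkyne carbon, C6, bears a hydrogen. The product drawn for this pair is `C[C@@H:5]1[CH:2]=[CH:1][C@H:3](Cl)[CH:6]=[C:7]1C#N`. As drawn, from left to right, this step is a Diels-Alder reaction with an alkyne as the dienophile. The diene is an open chain of five carbons: the methyl carbon, then C5, C2, C1 and C3, with double bonds drawn at C5-C2 and C1-C3 and a single bond at C2-C1. Both of these double bonds are drawn trans. The alkyne is a chain of three carbons ending in a nitrile nitrogen, with the triple bond at C7-C6. The product is one molecule, a ring of six carbons in the sequence C5, C2, C1, C3, C6, C7. On the product side two bonds are new: C5-C7 forms and C3-C6 forms. No bond is gone. C5-C2 drops to a single bond, and C1-C3 drops to a single bond. C2-C1 rises to a double bond. C7-C6, a triple bond in the alkyne, is a double bond in the ring. C5 and C3, each a ring carbon with one hydrogen, are drawn with defined configuration. By reaction energy is meant the difference between the separate, relaxed molecules of the two sides; the energies are electronic, in the gas phase; both levels are run on one set of geometries, from B3LYP-D3(BJ)/def2-SVP. This step's reaction energy reads -62.1 kcal/mol at M06-2X/def2-TZVP and -65.6 kcal/mol at ωB97M-V/def2-TZVP; that is a shift of -3.5 kcal/mol. In this class, with 121 steps counted, the same change of level shifts the reaction energy by -4.1 kcal/mol in the median, by -5.1 kcal/mol to -3.3 kcal/mol in eight of ten; this step, one of those counted, lies inside that span. With a further step of this class in hand, its reaction energy at M06-2X/def2-TZVP less 4.1 kcal/mol stands for the one at ωB97M-V/def2-TZVP, give or take 1.0 kcal/mol, as far as that span reaches from the median; the margin is on the shift between the two levels alone, not on how accurate either level is. On this step: -62.1 kcal/mol less 4.1 kcal/mol gives -66.2 kcal/mol, against -65.6 kcal/mol at ωB97M-V/def2-TZVP; the difference, 0.6 kcal/mol, is inside the margin.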